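Three bonds have to be made or broken in `O=[C:9]([CH:1]=[N+:4]=[N-:8])[CH2:2]C(F)(F)F>>[N:8]#[N:4].O=[C:9]=[CH:1][CH2:2]C(F)(F)F`: C2-C1 forms, while C2-C9 and C1-N4 break. Two further bonds change with neither atom lost from the other. C9-C1 rises to a double bond, and N4-N8 rises to a triple bond.

Where do these atoms stand in the reactant? In `O=[C:9]([CH:1]=[N+:4]=[N-:8])[CH2:2]C(F)(F)F`, C9 is the carbonyl carbon, with its oxygen and two carbon neighbours, C1 and C2. C1 carries one hydrogen and the diazo unit, in which N4 is the central nitrogen, with a formal plus charge, and N8 is the terminal one, with a formal minus charge. C2 is a methylene carbon that bears the trifluoromethyl group.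

What becomes of the nitrogen atoms? N4 parts from C1 and stays bound to N8, and the pair leaves as `N#N`. Neither atom bears a formal charge there. C1 keeps its hydrogen and stays joined to C9, now by a double bond as drawn.

What becomes of the carbon skeleton? C2 takes its trifluoromethyl group along from C9 to C1. The reactant has the chain C1, C9, C2, with C9 in the middle; `O=[C:9]=[CH:1][CH2:2]C(F)(F)F` has the chain C9, C1, C2, with C1 in the middle. The oxygen stays on C9, and C9 ends with two neighbours, the oxygen and C1, each joined to it by a double bond. That unit makes the product a ketene. The loss of nitrogen and the shift of C2 belong to the same step: one saddle point joins the reactant to both products.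

How high is that saddle point?

No structure was relaxed in a solvent: each number there rests on single points at the gas-phase geometries and is set against the gas phase; energies are electronic, at B3LYP-D3(BJ)/def2-SVP, the barrier counted from the minimum at the reactant end of the path; 0.5 kcal/mol or less counts as about the same. The calculation finds a barrier of 47.7 kcal/mol in the gas phase for this step.

In acetonitrile the conductor-like model lowers the barrier by 2.2 kcal/mol and SMD lowers it by 1.6 kcal/mol. In toluene the conductor-like model lowers the barrier by 1.2 kcal/mol and SMD raises it by 0.1 kcal/mol: the second counts as about the same as in the gas phase. Of the two solvents in the conductor-like model, acetonitrile gives the lower barrier, by 1.0 kcal/mol.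

By charge is meant the IAO charge. The labelled atoms are the diazo carbon C1, the methylene carbon C2, the carbonyl carbon C9, the central nitrogen N4 and the terminal nitrogen N8: at them C2-C1 forms, C2-C9 breaks, C1-N4 breaks, C9-C1 rises to a double bond and N4-N8 rises to a triple bond. Signs aside, the labelled atoms bear 0.36 e less charge at the transition state than at the reactant end of the path. In every 100 steps computed alike whose labelled atoms bear over 0.10 e less charge, signs aside, at the transition state, acetonitrile in the conductor-like model lowers the barrier in 31, raises it in 33 and leaves it about the same in 36: this step belongs to the 31 with the lower barrier; in SMD acetonitrile lowers this step's barrier. On the same geometries the more reliable ωB97M-V/def2-TZVP gives this step a gas-phase barrier of 36.8 kcal/mol.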